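In this case the forecaster had the drawn structures, the list of bonds that change, the level, the medium and the question asked. Energies, distances and bond orders from the calculation lay outside its view, so whatever it said about them had to start from the connectivity alone. The step begins with two molecules and ends with one, and it is drawn as `Clc1ccc([C:3]#[N+:1][S-:8])cc1.CC(=O)[C:9]#[CH:7]>>CC(=O)[c:9]1[s:8][n:1][c:3](-c2ccc(Cl)cc2)[cH:7]1`. The step drawn here, read from left to right, is a 1,3-dipolar cycloaddition of a nitrile sulfide to an alkyne. Partner A is `[S-:8][N+:1]#[C:3]c1ccc(Cl)cc1`, which bears N1, C3 and S8, and partner B is `[CH:7]#[C:9]C(C)=O`, which bears C7 and C9.

In the first molecule a chlorophenyl ring is attached to C3, C3 is triply bonded to N1, and N1 carries S8, with a formal positive charge on nitrogen and a formal negative charge on sulfur. In the second molecule a ketone group stands on C9, and C9 is triply bonded to C7, which bears a hydrogen. On the right of the drawing, C3-C7 and S8-C9 are the new bonds. The product holds a five-membered ring, with the ketone group on one ring carbon and the chlorophenyl ring on another.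

From these structures the forecaster reasoned that the ketone group would be the decisive substituent. It reasoned that this group would pull electron density out of the alkyne and leave C7 the more electron-poor carbon. The forecaster expected the open terminal carbon C7 to stand close to the nitrile carbon C3. It argued that the weaker, longer carbon-sulfur bond would call for a larger separation at S8-C9. The forecaster reasoned that a high-energy dipole and an aromatic product would make the step strongly exothermic. It inferred from this a definite figure for the barrier above the complex of the two partners. The forecaster concluded that a strongly exothermic step with partial bond formation would have an early transition state.

The calculation speaks to these items one at a time, and geometry comes first. In the calculation, the path has a single stage, and the saddle point on it has a single imaginary frequency of 355i cm-1. How far apart do the reacting ends stand at that point? The optimised structure has a C3-C7 distance of 2.24 Å at the transition state. The forecast of 2.20 Å for C3-C7 was 0.04 Å too short, which counts as a hit. At the sulfur end the same structure has an S8-C9 distance of 2.86 Å. The forecast of 2.70 Å for S8-C9 was 0.16 Å too short. The reference distances are a C3-C7 distance of 1.43 Å at the product end of the path and an S8-C9 distance of 1.74 Å.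

Distances alone leave open how much bonding exists at the saddle point, and a second measure is needed for that. The bond orders are of Wiberg's kind, in the IAO basis and the charges are IAO charges, at B3LYP-D3(BJ)/def2-SVP. The bond order of C3-C7 at the transition state, 0.25, is larger than that of S8-C9, 0.17. The two bonds of the original triple linkages stand at C3-N1 with a bond order of 2.14 at the transition state and C7-C9 with a bond order of 2.59. Measured against the whole change, C3-C7 stands at 20% of its change in bond order, and S8-C9 stands at 14% of its change in bond order. The two forming bonds have made 17% of their change in bond order on average. On the position of the saddle point along the path, the blind forecast that the transition state would be early holds: this is an early transition state. The motion that crosses the saddle point can be divided as well: of the stretching of the two forming bonds in the imaginary mode, C3-C7 makes up 83%, and of the stretching of the two forming bonds in the imaginary mode, S8-C9 makes up 17%.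

What happens to the charge between the partners? Partner A has given up 0.10 e of charge at the transition state, and partner B has taken up 0.10 e of charge at the transition state. Between the frontier orbitals, the gap from the HOMO of partner B to the LUMO of partner A at B3LYP-D3(BJ)/def2-SVP, 5.3 eV, is larger than the gap from the HOMO of partner A to the LUMO of partner B at B3LYP-D3(BJ)/def2-SVP, 4.0 eV.

That leaves the energies. The level is ωB97M-V/def2-TZVP//B3LYP-D3(BJ)/def2-SVP in the gas phase and the energies are given in electronic energy, unless something else is named; a barrier is counted from the complex of the two partners. Each partner pays a price for reaching the geometry of the saddle point. The electronic distortion energy of partner B at B3LYP-D3(BJ)/def2-SVP in the gas phase, 5.7 kcal/mol, is smaller than that of partner A, 11.4 kcal/mol. Set against that price stands an electronic interaction energy of -14.1 kcal/mol between the two distorted partners at the transition state at B3LYP-D3(BJ)/def2-SVP in the gas phase. Between the two ends of the step the calculation places a reaction energy of -82.1 kcal/mol in electronic energy between the minima at the two ends of the path at ωB97M-V/def2-TZVP//B3LYP-D3(BJ)/def2-SVP in the gas phase.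

A continuum medium can be applied to the same structures. Going from the gas phase to the SMD (solvation model based on density) continuum model of toluene at B3LYP-D3(BJ)/def2-SVP, in electronic energy, raises the barrier, counted from the separated molecules, by 2.0 kcal/mol. Going from the gas phase to the SMD (solvation model based on density) continuum model of acetonitrile at B3LYP-D3(BJ)/def2-SVP, in electronic energy, raises the barrier, counted from the separated molecules, by 2.3 kcal/mol.

How high, then, is the barrier in the gas phase across the functionals? With the saddle point and the minima on both sides kept as optimised at B3LYP-D3(BJ)/def2-SVP, the barrier in electronic energy above the complex of the two partners in the gas phase comes to 13.9 kcal/mol at B3LYP-D3(BJ)/def2-SVP, 16.9 kcal/mol at M06-2X/6-31G(d), 16.7 kcal/mol at M06-2X/def2-TZVP, 12.0 kcal/mol at PBE0-D3(BJ)/def2-TZVP and 16.1 kcal/mol at ωB97M-V/def2-TZVP. The blind forecast of 12.0 kcal/mol for the barrier in electronic energy above the complex of the two partners at ωB97M-V/def2-TZVP//B3LYP-D3(BJ)/def2-SVP in the gas phase was 4.1 kcal/mol too low.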